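`COC(=O)C1CCC[C:1](=[O+:9][O-:5])[CH2:2]CC1`

The bonds to be made and broken, H2-O5 and H2-C2, stand between named atoms in this reaction: `COC(=O)C1CCC[C:1](=[O+:9][O-:5])[CH2:2]CC1>>COC(=O)[C@@H]1CCC/[C:1]([O:9][OH:5])=[CH:2]\CC1`.

As drawn, from left to right, this step is a 1,4-shift of a hydrogen from the syn alkyl group of a carbonyl oxide to its end oxygen.

Hydrogen shifts across the eight-membered ring were not computed, so the 1,4-shift is not shown to be the fastest path of this carbonyl oxide.

What is the reactant? It is a carbonyl oxide built into an eight-membered carbon ring. The ring atom C1 is double-bonded to O9, and O9 bears O5. O9 carries the formal positive charge and O5 the formal negative charge.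

What stands next to C1 in the ring? C2 is a ring methylene carbon that bears H2 and one further hydrogen. Beyond C2, two methylene groups lead to the ring carbon with the methyl ester group, and three more methylene groups join that carbon back to C1.

Which bonds change? H2-O5 forms and H2-C2 breaks. C2-C1 rises to a double bond, and C1-O9 drops to a single bond.

What is new in the product? C1 now bears a hydroperoxy group, with the former H2 on O5, and C2 bears one hydrogen. The formal charges are gone.

The class here is one where one molecule passes through the saddle point; the barriers stand above the reactant at its lowest located minimum, and B3LYP-D3(BJ)/def2-SVP, gas phase, supplied energies, geometries and harmonic frequencies.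

No vibration is ever at rest; what all of them keep at absolute zero is the zero-point energy, and its change enters the barrier.

This step has an electronic barrier of 21.0 kcal/mol; with zero-point energy it stands at 17.6 kcal/mol: a correction of -3.4 kcal/mol.

The corrections of 63 counted steps of the class have a median of -2.7 kcal/mol; four fifths lie from -3.1 kcal/mol to -2.4 kcal/mol; the step told here lies under that range.

Taking 2.7 kcal/mol off the electronic barrier of each of these steps gave the one with zero-point energy to within 0.4 kcal/mol in at least four cases in five: the margin to keep.

21.0 kcal/mol less 2.7 kcal/mol leaves 18.3 kcal/mol; computed: 17.6 kcal/mol; the gap, 0.7 kcal/mol, lies outside the margin.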